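Which bonds have to be made and broken in `FC(F)(F)[C+]([CH:5]=[CH2:9])[C:3](C(F)(F)F)=[CH2:8]>>FC(F)(F)C1=[C:3](C(F)(F)F)[CH2:8][CH2:9][CH+:5]1`? C9-C8 has to be made, and C9-C5 and C3-C8, both double as drawn, each drop to a single bond. The step drawn here, read from left to right, is a 4 pi electrocyclic ring closure of a pentadienyl cation.

What is the reactant? It is a cation built on an open chain of five carbons: C9, C5, a central unlabelled carbon, C3 and C8. The formal positive charge stands on the central carbon, which also bears a trifluoromethyl group and has C5 and C3 as its two neighbours in the chain. C5 carries one hydrogen and is doubly bonded to C9. C3 carries a second trifluoromethyl group and no hydrogen, and is doubly bonded to C8.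

What sits at the two atoms that meet? C8 and C9 are the two ends of the chain. Each is a methylene end with two hydrogens, and neither bears a trifluoromethyl group. Both of those groups stand on inner atoms of the chain, on adjacent carbons.

Does any bond break outright? None does. C9 stays joined to C5, and C8 stays joined to C3, each by a single bond in the product. Every hydrogen also stays on its carbon.

What is new in the product, `FC(F)(F)C1=[C:3](C(F)(F)F)[CH2:8][CH2:9][CH+:5]1`? C9-C8 closes a five-membered ring of carbons. The ring's one double bond joins C3 to the carbon bearing the other trifluoromethyl group, and the formal positive charge stands on C5, with its one hydrogen.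

Both barriers are electronic energies in the gas phase, counted from the reactant at its lowest located minimum, on geometries from B3LYP-D3(BJ)/def2-SVP. -0.8 kcal/mol: by so much this step's barrier moves from M06-2X/def2-TZVP, 2.8 kcal/mol, to ωB97M-V/def2-TZVP, 2.0 kcal/mol. The class's own record, 188 steps computed alike: a median move of -1.2 kcal/mol, eight of ten from -1.7 kcal/mol to -0.8 kcal/mol: this step lies at the upper edge of that span. What to allow for on a next step of this class computed alike: 0.5 kcal/mol around the barrier at M06-2X/def2-TZVP with the class's median added, as in eight of ten or more of these steps. This step's own sum, 1.6 kcal/mol, misses its barrier at ωB97M-V/def2-TZVP by 0.4 kcal/mol: within the allowance; without the median added the miss is 0.8 kcal/mol; this step is itself among the 188 steps counted.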